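What does this step do to its two molecules, bond by bond, and how high is its barrier? In `O=[C:4]=[CH2:7].C[Si](C)(C)[CH:8]=[C:5]=O>>C[Si](C)(C)[C@@H:8]1[C:4](=O)[CH2:7][C:5]1=O`, the reacting carbons of `[CH2:7]=[C:4]=O` are C7, a methylene end, and C4, which bears the oxygen; those of `C[Si](C)(C)[CH:8]=[C:5]=O` are C8, which carries a trimethylsilyl group and one hydrogen, and C5, which bears the oxygen. The step drawn here, read from left to right, is a [2+2] cycloaddition of two ketenes to a cyclobutane-1,3-dione. Two bonds form between the molecules: C7-C5 links the methylene end to the oxygen-bearing carbon of the silylated molecule, and C4-C8 links the oxygen-bearing carbon of the unsubstituted molecule to the silicon-bearing carbon. C7-C4 and C8-C5 are the carbon-carbon double bonds of the reactants as drawn, and each drops to a single bond. The product `C[Si](C)(C)[CH:8]1[C:4](=O)[CH2:7][C:5]1=O` has a four-membered all-carbon ring, running C8, C4, C7, C5, in which the two carbonyl carbons C4 and C5 stand opposite each other. C8 carries a stereo mark in the drawing of the step, but it is not a stereocentre, as its ring arms differ only in their atom labels. Barriers are told in electronic energy, at B3LYP-D3(BJ)/def2-SVP; the geometries are those optimised in the gas phase, and a solvent model enters by single-point energies on them; barriers are heights above the separated molecules. For this step the calculation gives a barrier of 22.2 kcal/mol in the gas phase and of 20.0 kcal/mol in a conductor-like polarizable continuum model of toluene; the shift with the change of medium is -2.2 kcal/mol. With 51 steps of this class counted, the barrier shifts by a median of -2.5 kcal/mol, in eight of ten steps by -3.5 kcal/mol to -1.7 kcal/mol; this step is not one of the counted; it lies within that span. If a further step of this class is in question, take 2.5 kcal/mol off the value in the gas phase, and the result estimates that step's barrier in the conductor-like model of toluene; the margin that goes with the estimate is 1.0 kcal/mol, the span's greatest distance from the median; such a margin leaves the continuum model's own error aside. Carried out on this step, the rule gives 22.2 kcal/mol less 2.5 kcal/mol, that is 19.7 kcal/mol, while the conductor-like model of toluene gives 20.0 kcal/mol, so that 0.3 kcal/mol lies between the two, inside the margin; had nothing been taken off, 2.2 kcal/mol would lie between the two.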